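On the alkyne `Fc1ccc([C:2]#[CH:7])cc1`, the internal carbon C2 bears a para-fluorophenyl group and the terminal carbon C7 bears a hydrogen, with one substituent on each alkyne carbon, so the two ends of the triple bond differ. The other partner, `[N-:5]=[N+:4]=[O:1]`, carries no substituent: it is a chain of three atoms, with oxygen O1 at one end, nitrogen N5 at the other and nitrogen N4 in the centre. Its formal charges stand on the two nitrogens as drawn, positive on N4 and negative on N5, and O1 carries none. The reaction as drawn is `[N-:5]=[N+:4]=[O:1].Fc1ccc([C:2]#[CH:7])cc1>>Fc1ccc(-[c:2]2[n:5][n:4][o:1][cH:7]2)cc1`. The step drawn here, read from left to right, is a 1,3-dipolar cycloaddition of nitrous oxide to an alkyne. Two molecules stand on the left and one on the right. The product, `Fc1ccc(-[c:2]2[n:5][n:4][o:1][cH:7]2)cc1`, is a neutral molecule with a five-membered ring made up of O1, N4, N5, C2 and C7. Two bonds form: O1-C7 joins the oxygen end of nitrous oxide to the hydrogen-bearing alkyne carbon, and N5-C2 joins its nitrogen end to the carbon that bears the aryl group. No bond is drawn as breaking. What is gone is the drawn multiple-bond pattern of the left side: O1-N4 and N4-N5 are drawn double there and C7-C2 triple, and on the right each is a ring bond in aromatic notation. The formal charges of nitrous oxide have no counterpart in the product as drawn.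

In this class two molecules become one; both reaction energies are taken between the separate, relaxed molecules of the two sides, the reactant side's energy being taken off the product side's; everything here is at B3LYP-D3(BJ)/def2-SVP in the gas phase, the geometries and harmonic frequencies too; free energies are for ideal gases at 298.15 K, each species at 1 atm; the entropy term of a correction is minus that temperature times the change of entropy, so a loss of entropy gives it a plus sign. This step has an electronic reaction energy of -44.3 kcal/mol; in free energy it stands at -30.0 kcal/mol: a correction of +14.3 kcal/mol. Two molecules end as one, so free motion has turned into vibration: the entropy term alone comes to +12.0 kcal/mol; beside the entropy term stands +2.3 kcal/mol of zero-point energy and thermal enthalpy. For the 30,148 computed steps of whatever class in which two molecules become one, the largest with 28 non-hydrogen atoms, the median of the corrections is +18.1 kcal/mol and four in five fall between +16.0 kcal/mol and +19.8 kcal/mol; so the rule by the count of molecules reads, for a step of no known class: its electronic reaction energy plus 18.1 kcal/mol, with 2.1 kcal/mol as the margin. That margin comes from the classes counted, most of them cycloadditions, and does not hold for every class: many steps that join two molecules add only about 15 kcal/mol. +15.0 kcal/mol is the median correction of 119 counted steps of this one class; four in five of them lie from +14.5 kcal/mol to +16.3 kcal/mol; this step lies under that range. The class's rule gives a further step's reaction energy in free energy as its electronic reaction energy plus 15.0 kcal/mol, and its margin is 1.3 kcal/mol (how far that range reaches from its median: at least four in five of the counted steps stay within that margin); neither margin says how accurate a reaction energy is at this level: each measures the spread of the correction. This step by the count of molecules: -26.2 kcal/mol, against -30.0 kcal/mol from the calculation, a gap of 3.8 kcal/mol, outside the count's margin of 2.1 kcal/mol. With the class known, -44.3 kcal/mol plus 15.0 kcal/mol comes to -29.3 kcal/mol, which leaves 0.7 kcal/mol to the computed -30.0 kcal/mol, inside the class's margin of 1.3 kcal/mol; of the two the class's rule lands nearer; a step beyond the end of the class's range that lies nearer the median can still lie inside the class's margin, which is that range's longer side.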